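`C1CC[C:4]([CH:2]=[O:1])=[C:5]([CH3:8])C1`

What stays the same in both reactions is the frame: a six-membered carbon ring with the double bond C5-C4, a methyl carbon C8 on C5, and on C4 a carbonyl group made of C2 and O1. The remaining ring carbons carry no reacting bond. The hydrogen member is drawn as `C1CC[C:4]([CH:2]=[O:1])=[C:5]([CH3:8])C1>>C1CC/[C:4](=[CH:2]/[OH:1])[C:5](=[CH2:8])C1`, and the methoxymethyl member as `COC[C:2](=[O:1])[C:4]1=[C:5]([CH3:8])CCCC1>>COC/[C:2]([OH:1])=[C:4]1\CCCC[C:5]1=[CH2:8]`. Read along the chain C8, C5, C4, C2, O1, both drawings show the same events. H8 leaves C8 and arrives at O1: H8-O1 forms and H8-C8 breaks in the same step. Between these two ends, C8-C5 rises to a double bond, C5-C4 drops to a single bond, C4-C2 rises to a double bond and C2-O1 drops to a single bond. The one change stands on C2. In one member C2 bears a hydrogen, in the other a methoxymethyl group joined through its methylene carbon. C2 is neither the atom that gives up H8 nor the atom that takes it up; it stands directly next to O1, the receiving atom, while C8 lies at the opposite end of the chain. Three questions are open. How high is the barrier with each group on C2? At the transition state, how do the two bonds at H8 compare in each member? And where does each step end? For the energies of this step, unless something else is named, barriers are counted from the reactant at its lowest located minimum and given in electronic energy, in the gas phase, at ωB97M-V/def2-TZVP//B3LYP-D3(BJ)/def2-SVP. In the calculation, going from the hydrogen member to the methoxymethyl member lowers the barrier in electronic energy above the reactant at its lowest located minimum at ωB97M-V/def2-TZVP//B3LYP-D3(BJ)/def2-SVP in the gas phase by 1.7 kcal/mol, from 33.2 kcal/mol to 31.5 kcal/mol. A look at each transition state calls for bond orders and charges: the charges are IAO charges and the bond orders are of Wiberg's kind, in the IAO basis, at B3LYP-D3(BJ)/def2-SVP. O1 stands next to the group on C2. The bond to ask about is H8-O1, and with it H8-C8 at the other side of the moving hydrogen. Which of the two has come further in each member? At the transition state of the hydrogen member, H8-C8 and H8-O1 are about equally far along. Likewise, H8-C8 and H8-O1 are about equally far along at the transition state of the methoxymethyl member. Between reactant and product, the transition state is central in both members. Set side by side, the two members are about the same in the H8-O1 distance, the H8-C8 distance, the charge on H8, the charge on C8 and the charge on O1, all at the transition state. At the end of the step, the reaction energy in electronic energy between the reactant and the product, each at its lowest located minimum at ωB97M-V/def2-TZVP//B3LYP-D3(BJ)/def2-SVP in the gas phase for the methoxymethyl member, 10.6 kcal/mol, is lower than that for the hydrogen member, 14.9 kcal/mol. Finally, the barrier in electronic energy above the reactant at its lowest located minimum at B3LYP-D3(BJ)/def2-SVP in the gas phase for the hydrogen member, 30.2 kcal/mol, is higher than that for the methoxymethyl member, 28.0 kcal/mol.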